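A: Here is the step as drawn: `N(/[H])=C(/CCl)NCCCc1nn(CC2CCCC2)c2cc(Cl)c([c:8](c12)[Cl:1])Cl.c1[n-:3]ccc1>>Clc1[c:8](c2c(cc1Cl)n(CC1CCCC1)nc2CCCN/C(CCl)=N/[H])-[n:3]1cccc1.[Cl-:1]`. C8 is a ring carbon of the substrate and carries Cl1. One neighbour of C8 bears a further chlorine; the other neighbour is a ring-fusion carbon.

B: And beyond those two atoms?

A: The fused ring is five-membered and holds two adjacent nitrogens, one of which carries a cyclopentylmethyl group. A carbon of that ring bears a chain of three methylene groups, which links it to an amidine group with a chloromethyl substituent. In the pyrrolide, N3 bears the formal negative charge and has two ring carbons as neighbours.

B: Which bonds change?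

A: C8-N3 forms and C8-Cl1 breaks. What happens here is an attack of an anion at a halogen-bearing aromatic carbon.

B: How close are N3 and C8 at the transition state, and how much has C8-Cl1 stretched?

A: The computed structure has lengths of 2.14 Å for C8-N3 and 1.76 Å for C8-Cl1 at the saddle point. For comparison, the computed structures have C8-Cl1 measuring 1.73 Å at the path's reactant end and a C8-N3 distance of 1.42 Å at the path's end.

B: And in terms of bond order, how far has each bond changed?

A: Here charges and Wiberg bond orders are from GFN2-xTB. The calculation shows C8-N3 with a bond order of 0.30 in the transition state and C8-Cl1 with a bond order of 0.94.

B: Which partner gives electrons?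

A: The pyrrolide has given up charge at the saddle point, and the substrate has taken up charge at the saddle point.

B: How large is the barrier, and where does the step finish?

A: For the energies, the measure is gas-phase electronic energy, from the two partners' complex, unless noted. Behind energies and structures stands OrbMol v2 (a neural network potential). The calculation gives a 9.2 kcal/mol barrier. The step comes out with a reaction energy of -51.1 kcal/mol, from one end of the path to the other, the products staying together as one complex. The path was followed from a single initial conformer. The potential was trained to match ωB97M-V with def2-TZVPD. To match DFT on similar steps, the energy of the saddle point was lowered by three tenths of a kcal/mol.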